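Let us put on the board what the forecaster could see, and what it could not. It had the two drawings, the list of bonds that change, and the question. It had no number from any calculation.

The reactant is `C[NH:4][O:1][C:9](C)(C)[OH:7]`. C9 carries two methyl groups, the hydroxyl oxygen O7 and the ether oxygen O1, and O1 is bonded to N4, which carries H4 and a methyl group. The products are `C/[N:4]=[O+:1]/[C-:9](C)C` and water, `[OH2:7]`. Reading the drawings, C9-O7 breaks, N4-H4 breaks, and O7-H4 forms. In the drawn product N4 and O1 share a double bond, O1 is formally positive and C9 is formally negative.

Now the reasoning from the structures alone. The forecaster pictured O7 leaving C9 while it picks up H4 from N4, all within one small ring. The forecaster reasoned that a formally negative carbon beside a formally positive oxygen would be a poor endpoint, and that the two methyl groups on C9 would make it poorer still. It reasoned that the products should therefore lie high above the reactant. The forecaster concluded that the transition state should look like the products. It expected the bond from C9 to the hydroxyl oxygen to be stretched toward rupture at that point, and it expected the hydrogen to have left nitrogen for oxygen to a comparable degree. The forecaster thought that taking a hydrogen from a neutral amine nitrogen would be costly in itself, and that the tight ring would add to the cost. From these contributions it expected a very high barrier.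

Then we turn to what the calculation gives, geometry before energy. In the transition state the reacting atoms form a ring of five atoms. At the saddle point the calculation finds 1.15 Å for O7-H4 and 2.12 Å for C9-O7 and 1.40 Å for N4-H4 at the transition state. For reference, the starting minimum has C9-O7 measuring 1.41 Å at the reactant end of the path and N4-H4 measuring 1.02 Å.

A word on definitions before we go on: bond orders are Wiberg bond orders in the IAO basis and charges are IAO charges, at B3LYP-D3(BJ)/def2-SVP. With that settled, on average the three forming and breaking bonds stand at 69% of their change in bond order at the transition state. The calculation also assigns a synchronicity of 0.98 at the transition state. As for the course of events, along the path the bonds change in one stage. For the two bonds to H4, along the path O7-H4 and N4-H4 change together.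

Now the energies, and the convention comes with them: what follows is electronic energy at ωB97M-V/def2-TZVP on geometries from B3LYP-D3(BJ)/def2-SVP in the gas phase wherever nothing else is named, with each barrier counted from the minimum at the reactant end of the path. For the endpoint the calculation gives a reaction energy of 45.3 kcal/mol in electronic energy between the minima at the two ends of the path at ωB97M-V/def2-TZVP//B3LYP-D3(BJ)/def2-SVP in the gas phase. For the climb, the same saddle point gives a barrier in electronic energy above the minimum at the reactant end of the path in the gas phase of 50.9 kcal/mol at B3LYP-D3(BJ)/def2-SVP, 57.5 kcal/mol at M06-2X/def2-TZVP and 55.4 kcal/mol at ωB97M-V/def2-TZVP.

We go through the items one at a time. On the position of the transition state: the blind forecast that the transition state would be late holds: the transition state is late. On the bond from C9 to the leaving oxygen: the blind forecast of 2.00 Å for C9-O7 at the transition state came out 0.12 Å too short, which counts as a hit. On the bond from nitrogen to the migrating hydrogen: the forecast of 1.35 Å for N4-H4 came out 0.05 Å too short, which counts as a hit. On the height of the climb: the blind forecast of 55.0 kcal/mol for the barrier in electronic energy above the minimum at the reactant end of the path at ωB97M-V/def2-TZVP//B3LYP-D3(BJ)/def2-SVP in the gas phase came out 0.4 kcal/mol too low, which counts as a hit.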